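Question: for the ring opening `C[C:4]1=[N+:1]=[C-:2][NH:6][CH2:9]1>>C[C:4]([N:1]=[C:2]=[NH:6])=[CH2:9]`, describe the step from its structures and state the barrier and the reaction energy that each available level of theory gives.

Answer. The reactant `C[C:4]1=[N+:1]=[C-:2][NH:6][CH2:9]1` is a ring of five atoms as drawn. C4 bears a methyl group and is joined to the positively charged N1 on one side and to the methylene carbon C9 on the other. N1 is joined to C2, which carries the negative formal charge. C2 is bonded to N6, which holds one hydrogen, and N6 is bonded to C9. In the product `C[C:4]([N:1]=[C:2]=[NH:6])=[CH2:9]` no ring is left. One bond of the ring, C9-N6, breaks. C4-C9 rises to a double bond, so C9 becomes a terminal methylene end. C4-N1 drops to a single bond. N6-C2 rises to a double bond, and N6 keeps its hydrogen. The formal charges on N1 and C2 are gone in the product. At the saddle point the reacting atoms form a ring of five atoms.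

How high is the barrier for this step, what is the reaction energy, and by how much does each number differ from level to level? The convention comes in at this point: barriers are counted from the minimum at the reactant end of the path; unless something else is named they are given in electronic energy, in the gas phase, at B3LYP-D3(BJ)/def2-SVP. The saddle point and the minima on both sides were optimised at that level, and the other levels are single points on those structures.

At the geometry's own level the calculation finds a barrier of 28.9 kcal/mol in electronic energy above the minimum at the reactant end of the path at B3LYP-D3(BJ)/def2-SVP in the gas phase. Along with it comes a reaction energy of -27.8 kcal/mol in electronic energy between the minima at the two ends of the path at B3LYP-D3(BJ)/def2-SVP in the gas phase.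

The next level yields a barrier of 36.2 kcal/mol in electronic energy above the minimum at the reactant end of the path at M06-2X/def2-TZVP//B3LYP-D3(BJ)/def2-SVP in the gas phase. As for the shift, set against B3LYP-D3(BJ)/def2-SVP, M06-2X/def2-TZVP//B3LYP-D3(BJ)/def2-SVP raises the barrier, counted from the minimum at the reactant end of the path, by 7.3 kcal/mol, both in electronic energy in the gas phase. For the two ends of the path the same level has a reaction energy of -24.7 kcal/mol in electronic energy between the minima at the two ends of the path at M06-2X/def2-TZVP//B3LYP-D3(BJ)/def2-SVP in the gas phase.

The third level returns a barrier of 36.7 kcal/mol in electronic energy above the minimum at the reactant end of the path at ωB97M-V/def2-TZVP//B3LYP-D3(BJ)/def2-SVP in the gas phase. Here, set against B3LYP-D3(BJ)/def2-SVP, ωB97M-V/def2-TZVP//B3LYP-D3(BJ)/def2-SVP raises the barrier, counted from the minimum at the reactant end of the path, by 7.8 kcal/mol, both in electronic energy in the gas phase. The computed value for the opening as a whole is a reaction energy of -21.0 kcal/mol in electronic energy between the minima at the two ends of the path at ωB97M-V/def2-TZVP//B3LYP-D3(BJ)/def2-SVP in the gas phase.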